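As drawn, the diazo compound `CC[CH:9]=[N+:3]=[N-:1]` carries an ethyl group on C9, which is joined to N3 and through it to the terminal N1. Its partner `[CH2:6]=[CH:4]C(N)=O` has a primary amide group on C4, while C6 is an unsubstituted methylene end. The product `CC[C@H:9]1[CH2:6][C@@H:4](C(N)=O)[N:1]=[N:3]1` is a five-membered ring in which C9-C6 forms and N1-C4 forms, so the amide-bearing carbon ends up next to nitrogen.

The forecaster reasoned that the ethyl group makes the diazo compound a better donor and that the carbonyl group draws density out of the alkene. It thought that this pairing should bring the barrier down relative to an unactivated alkene. The forecaster judged the amide a weaker acceptor than an ester or a nitrile, and it concluded that the barrier should lie at the low end for diazo additions. For the reaction energy, the forecaster argued that two pi bonds are exchanged for two sigma bonds and that an energetic diazo unit becomes a ring azo linkage. It expected the lost conjugation of the amide and the ring closure to take back a part of that release.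

A convention is needed at this point: energies are given in electronic energy at ωB97M-V/def2-TZVP//B3LYP-D3(BJ)/def2-SVP in the gas phase, unless something else is named, and a barrier is counted from the separated molecules. For this saddle point the calculation gives a barrier of 5.5 kcal/mol in electronic energy above the separated molecules at ωB97M-V/def2-TZVP//B3LYP-D3(BJ)/def2-SVP in the gas phase. On the height of the barrier, the blind forecast of 13.0 kcal/mol for the barrier in electronic energy above the separated molecules at ωB97M-V/def2-TZVP//B3LYP-D3(BJ)/def2-SVP in the gas phase was 7.5 kcal/mol too high. The blind forecast of -36.0 kcal/mol for the reaction energy in electronic energy between the separate, relaxed molecules of the two sides at ωB97M-V/def2-TZVP//B3LYP-D3(BJ)/def2-SVP in the gas phase was 8.3 kcal/mol too high.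

The kind of energy comes next. Zero-point energy is the vibrational energy that a molecule keeps even in its lowest quantum state. Including it leads to a barrier of 7.4 kcal/mol in electronic energy with zero-point energy above the separated molecules at ωB97M-V/def2-TZVP//B3LYP-D3(BJ)/def2-SVP in the gas phase. The enthalpy version is a barrier of 6.5 kcal/mol in enthalpy above the separated molecules at ωB97M-V/def2-TZVP//B3LYP-D3(BJ)/def2-SVP in the gas phase. With the free-energy terms the same saddle point has a barrier of 21.1 kcal/mol in free energy (harmonic, 1 atm) above the separated molecules at ωB97M-V/def2-TZVP//B3LYP-D3(BJ)/def2-SVP in the gas phase. Treating the low modes differently yields a barrier of 21.1 kcal/mol in free energy (low modes after Grimme, 1 atm) above the separated molecules at ωB97M-V/def2-TZVP//B3LYP-D3(BJ)/def2-SVP in the gas phase. Changing the standard state produces a barrier of 19.2 kcal/mol in free energy (harmonic, 1 M) above the separated molecules at ωB97M-V/def2-TZVP//B3LYP-D3(BJ)/def2-SVP in the gas phase.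

As for the level of theory, with the saddle point and the minima on both sides kept as optimised at B3LYP-D3(BJ)/def2-SVP, the barrier in electronic energy above the separated molecules in the gas phase comes to 1.1 kcal/mol at B3LYP-D3(BJ)/def2-SVP, 4.1 kcal/mol at M06-2X/6-311+G(d,p), 2.8 kcal/mol at M06-2X/6-31G(d), 0.4 kcal/mol at PBE0-D3(BJ)/def2-SVP and 5.5 kcal/mol at ωB97M-V/def2-TZVP. Against the geometry's own level, in electronic energy in the gas phase, the change from B3LYP-D3(BJ)/def2-SVP to M06-2X/6-311+G(d,p)//B3LYP-D3(BJ)/def2-SVP raises the barrier, counted from the separated molecules, by 3.0 kcal/mol. For the other hybrid functional, in electronic energy in the gas phase, the change from B3LYP-D3(BJ)/def2-SVP to PBE0-D3(BJ)/def2-SVP//B3LYP-D3(BJ)/def2-SVP moves the barrier, counted from the separated molecules, by 0.8 kcal/mol, which counts as about the same. The medium is the last variable: going from the gas phase to the SMD (solvation model based on density) continuum model of acetonitrile at B3LYP-D3(BJ)/def2-SVP, in electronic energy, raises the barrier, counted from the separated molecules, by 1.2 kcal/mol. In the second medium, going from the gas phase to the SMD (solvation model based on density) continuum model of toluene at B3LYP-D3(BJ)/def2-SVP, in electronic energy, moves the barrier, counted from the separated molecules, by 0.9 kcal/mol, which counts as about the same.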